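Let us put the step on the board: `CC/[CH:5]=[CH:4]/[CH:2]=[CH2:3].C[C:7](C(=O)C(F)(F)F)=[CH2:8]>>CC[C@H:5]1[CH:4]=[CH:2][CH2:3][C@:7](C)(C(=O)C(F)(F)F)[CH2:8]1`. Start with the groups on the reacting atoms. C5 carries an ethyl group, C3 at the other end of the chain is a plain methylene end, and C4 and C2 between them bear one hydrogen each. On the other molecule, C8 is a methylene end as well, while C7 carries a methyl group and a trifluoroacetyl group, whose carbonyl carbon is bonded directly to C7. So the two ends of the four-carbon chain differ, and so do the two ends of the C7-C8 double bond.

Two bonds form, C3-C7 and C5-C8. C7-C8 drops to a single bond, C2-C4 rises to a double bond, and C3-C2 and C4-C5 each drop to a single bond. The drawn product is a six-membered carbocycle, with the ethyl group on C5 and both the methyl and trifluoroacetyl groups on C7.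

The step drawn here, read from left to right, is a Diels-Alder reaction.

We have one saddle point for this step, optimised with the minima on both sides at B3LYP-D3(BJ)/def2-SVP in the gas phase. There the reacting atoms form a ring of six atoms; the arrangement is exo, with trifluoroacetyl as the reference group, and s-cis at the carbonyl group on C7. Every other level is a single point on those structures. How high is the barrier at the geometry's own level? What does each other level give for this saddle point? And what becomes of the reaction energy?

Unless the sentence names something else, read every energy as electronic energy at B3LYP-D3(BJ)/def2-SVP in the gas phase and every barrier as measured from the separated molecules. The geometry's own level gives a barrier of 9.4 kcal/mol above the separated molecules, in electronic energy at B3LYP-D3(BJ)/def2-SVP in the gas phase. A single point with the second basis set returns a barrier of 13.8 kcal/mol above the separated molecules, in electronic energy at B3LYP-D3(BJ)/def2-TZVP//B3LYP-D3(BJ)/def2-SVP in the gas phase. The third level, a single point with a second functional, comes to a barrier of 13.3 kcal/mol above the separated molecules, in electronic energy at ωB97X-D/def2-SVP//B3LYP-D3(BJ)/def2-SVP in the gas phase.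

Now the two sides of the step, taking the levels in the same order. We start from a reaction energy of -40.9 kcal/mol between the separate, relaxed molecules of the two sides, in electronic energy at B3LYP-D3(BJ)/def2-SVP in the gas phase. The second level has a reaction energy of -32.3 kcal/mol between the separate, relaxed molecules of the two sides, in electronic energy at B3LYP-D3(BJ)/def2-TZVP//B3LYP-D3(BJ)/def2-SVP in the gas phase. The third has a reaction energy of -49.5 kcal/mol between the separate, relaxed molecules of the two sides, in electronic energy at ωB97X-D/def2-SVP//B3LYP-D3(BJ)/def2-SVP in the gas phase.

Back to the saddle point, setting each single point against the geometry's own level. With B3LYP-D3(BJ)/def2-SVP as the reference, B3LYP-D3(BJ)/def2-TZVP//B3LYP-D3(BJ)/def2-SVP gives a barrier, counted from the separated molecules, that is 4.4 kcal/mol higher, in electronic energy in the gas phase. For the third level, with B3LYP-D3(BJ)/def2-SVP as the reference, ωB97X-D/def2-SVP//B3LYP-D3(BJ)/def2-SVP gives a barrier, counted from the separated molecules, that is 3.9 kcal/mol higher, in electronic energy in the gas phase. Outside that comparison, for steps of this kind the more reliable ωB97M-V/def2-TZVP puts the reaction energy about 10 kcal/mol lower than B3LYP-D3(BJ)/def2-TZVP does, which would make it about -42 kcal/mol for this step. ωB97M-V/def2-TZVP also gives this step a barrier of 16.7 kcal/mol.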